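`CCC(=O)[C:9]1=[CH:5][CH:3]=[CH:6][C@:2]1(C)[CH:1]=O>>CCC(=O)[C:9]1=[C:2](C)[C@@H:6]([CH:1]=O)[CH:3]=[CH:5]1`

`C[C@@:2]1([CH:1]=O)[CH:6]=[CH:3][CH:5]=[C:9]1C1CCCC1>>C[C:2]1=[C:9](C2CCCC2)[CH:5]=[CH:3][C@H:6]1[CH:1]=O`

The two reactions shown share their class: either one, taken from left to right as drawn, is a [1,5]-sigmatropic shift of an acyl group around a cyclopentadiene ring.

The single change between the two reactions is the group on C9: a propanoyl group in the propanoyl member, a cyclopentyl group in the cyclopentyl member. On the left-hand side of each reaction stands a cyclopentadiene whose ring atom C2 bears a methyl group and a formyl group with its carbon C1; the ring double bonds are C5-C9 and C6-C3. On the right-hand side stands a cyclopentadiene with the formyl group on C6. The ring's saturated carbon is C2 on the left-hand side and C6 on the right-hand side. The right-hand side has the new bond C1-C6, and C1-C2 is gone. In the ring, C2-C9 and C3-C5 each rise to a double bond, and C5-C9 and C6-C3 each drop to a single bond. The group that differs sits on C9 on both sides. C9 is itself an atom of C2-C9 and C5-C9, and it stands next to C2, the atom bonded to C1 on the left-hand side. On the right-hand side, C2 lies between C9 and C6, and C1 stands further off, on C6.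

Right-hand side less left-hand side, taken between the reactant and the product, each at its lowest located minimum: that is either member's reaction energy; structures are not part of the comparison: reactants and products are those optimised at B3LYP-D3(BJ)/def2-SVP for both levels; what is compared throughout is the electronic reaction energy in the gas phase; which member has the lower, that is the more negative, reaction energy is said only for differences above 1.0 kcal/mol.

For the reaction energy at B3LYP-D3(BJ)/def2-SVP the calculation returns 1.2 kcal/mol for the propanoyl member and 0.1 kcal/mol for the cyclopentyl member: a difference of 1.1 kcal/mol, and the cyclopentyl member lies lower.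

The propanoyl member's reaction energy at B3LYP-D3(BJ)/def2-TZVP amounts to 0.6 kcal/mol, the cyclopentyl member's to -1.1 kcal/mol; the cyclopentyl member's reaction energy is the lower of the two, by 1.7 kcal/mol.

The difference, the cyclopentyl member's reaction energy less the propanoyl member's, is itself a reaction energy: that of a formal exchange, the cyclopentyl member's reaction run forwards and the propanoyl member's run backwards.

Between B3LYP-D3(BJ)/def2-SVP and B3LYP-D3(BJ)/def2-TZVP the shifts in reaction energy are -0.6 kcal/mol for the propanoyl member, -1.2 kcal/mol for the cyclopentyl member; that takes the difference from -1.1 kcal/mol to -1.7 kcal/mol: a change of 0.6 kcal/mol.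

From 129 reactions of this class 155 pairs were formed and counted: the median sizes are 0.5 kcal/mol for the shift of a reaction energy and 0.2 kcal/mol for the change of a difference; in eight pairs out of ten the change stays at 0.5 kcal/mol or less; a lower member is named at B3LYP-D3(BJ)/def2-SVP in 78 pairs; at B3LYP-D3(BJ)/def2-TZVP that member stays lower in 73, gives way in none, and the call is too close in 5; that count includes this pair.

If a further pair from the class is to be judged, take the difference as it stands at B3LYP-D3(BJ)/def2-SVP and use that value at B3LYP-D3(BJ)/def2-TZVP: eight pairs out of ten stay within 0.5 kcal/mol; the ranking is kept in 73 of 78 ranked pairs; one reaction energy alone shifts by 0.5 kcal/mol in the median, at least double the 0.2 kcal/mol of a difference; whether either level is right in itself, these counts do not say.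

For this pair the rule is off by 0.6 kcal/mol, a miss outside the 0.5 kcal/mol that covers eight pairs in ten; the ranking is the same both times: the cyclopentyl member lies lower at B3LYP-D3(BJ)/def2-SVP and at B3LYP-D3(BJ)/def2-TZVP.

How often such an estimate holds was counted on some computed cases of the class; for further cases it may hold less often.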